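The pair has one aldehyde in common, `O=Cc1ccccc1Cl`, with a chlorine on the ring carbon next to the one that bears the aldehyde group. The chloro member is drawn as `Cl[C:8]([CH:6]=[CH2:3])=[CH2:5].Clc1ccccc1[CH:2]=[O:4]>>Clc1ccccc1[C@@H:2]1[CH2:3][CH:6]=[C:8](Cl)[CH2:5][O:4]1`. The acetyl member starts from the diene `[CH2:3]=[CH:6][C:8](=[CH2:5])C(C)=O` and ends at `CC(=O)[C:8]1=[CH:6][CH2:3][C@H:2](c2ccccc2Cl)[O:4][CH2:5]1`. In each, two bonds form, C3-C2 and C5-O4. C2-O4 drops to a single bond, C3-C6 drops to a single bond, C8-C5 drops to a single bond, and C6-C8 rises to a double bond. The product is a six-membered ring that holds one oxygen. The single change is the group on C8: a chlorine atom in one member, an acetyl group in the other. C8 takes up no new bond to the aldehyde. It stands next to C5, which bonds to O4, and C6 separates it from C3, which bonds to C2.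

The forecaster reasoned that the diene would serve as the electron donor toward the aldehyde, and that a richer diene would meet a lower barrier. It expected the acetyl group to depress the donor orbital of the diene and to disfavour positive character on C8, mistakenly placing there a charge that donation from C3 to C2 would leave on C6 and C5. Such a group should therefore raise the barrier. A chlorine on C8 should withdraw by induction yet, on the same mistaken premise, give lone-pair density to the developing allylic system, whose charge cannot in fact spread by resonance into a group on its middle carbon, and the forecaster judged the chlorine close to neutral or mildly activating. The forecaster concluded that the chloro member would have the lower barrier, and it guessed a definite figure for the gap.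

What follows is electronic energy at ωB97M-V/def2-TZVP on geometries from B3LYP-D3(BJ)/def2-SVP in the gas phase, with each barrier counted from the separated molecules, wherever nothing else is named. The blind forecast that the chloro member would have the lower barrier does not hold: the barrier in electronic energy above the separated molecules at ωB97M-V/def2-TZVP//B3LYP-D3(BJ)/def2-SVP in the gas phase for the chloro member, 26.7 kcal/mol, is higher than that for the acetyl member, 19.7 kcal/mol. On the size of the gap, the blind forecast of 2.5 kcal/mol for the gap by which the chloro member would lie below the other, both barriers taken in electronic energy above the separated molecules at ωB97M-V/def2-TZVP//B3LYP-D3(BJ)/def2-SVP in the gas phase, came out 9.5 kcal/mol too large. Read from the chloro member to the acetyl member, the barrier in electronic energy above the separated molecules at ωB97M-V/def2-TZVP//B3LYP-D3(BJ)/def2-SVP in the gas phase of the acetyl member lies 7.0 kcal/mol below that of the chloro member.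

The transition states come next. Bond orders are Wiberg bond orders in the IAO basis, at B3LYP-D3(BJ)/def2-SVP. C8 is bonded to C5. The bond to ask about now is C5-O4, and C3-C2 stands at the other terminus of the diene. Across the pair, the two members are about the same in the mean share of their change in bond order that the two forming bonds have made, the share of its change in bond order that C3-C2 has made and the share of its change in bond order that C5-O4 has made, all at the transition state. Within the chloro member, C5-O4 and C3-C2 are about equally far along at the transition state of the chloro member. How evenly do the two forming bonds change? The calculation assigns a synchronicity of 0.98 at the transition state of the chloro member and a synchronicity of 0.93 at the transition state of the acetyl member. Along the path, the transition state is central in both members.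

As for where the step ends, the reaction energy in electronic energy between the separate, relaxed molecules of the two sides at ωB97M-V/def2-TZVP//B3LYP-D3(BJ)/def2-SVP in the gas phase for the acetyl member, -31.9 kcal/mol, is lower than that for the chloro member, -27.2 kcal/mol. A final comparison returns to the barriers: the barrier in electronic energy above the separated molecules at B3LYP-D3(BJ)/def2-SVP in the gas phase for the acetyl member, 14.2 kcal/mol, is lower than that for the chloro member, 21.3 kcal/mol.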